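Look first at the groups on and next to the reacting atoms in `C[C@:4]1(c2ccc([N+](=O)[O-])cc2)[CH:5]=[CH:9][CH2:6][S:8]1(=O)=O>>C/[C:4](c1ccc([N+](=O)[O-])cc1)=[CH:5]\[CH:9]=[CH2:6].O=[S:8]=O`. What do you find at C4? You find a methyl group and a phenyl ring that carries a nitro group para to C4, and besides those two, bonds to C5 and S8. With four different partners, C4 is a stereocentre, and you see it drawn as one. S8 bears two oxygens, each drawn with a double bond, and its other carbon neighbour, C6, is a methylene carbon. C5 and C9 each carry one hydrogen. As drawn, from left to right, this step is a cheletropic loss of sulfur dioxide from a 3-sulfolene to a diene. Now trace the ring for yourself: S8, C4, C5, C9, C6 and back to S8. That makes five ring atoms, with the one ring double bond drawn between C5 and C9. The methyl group, the phenyl ring and its nitro group stand outside that ring, and none of their bonds changes. Which bonds break? There are two: C4-S8 breaks and C6-S8 breaks, so S8 leaves with its two oxygens as sulfur dioxide, `O=S=O`. And what becomes of the four carbons left behind? C4-C5 rises to a double bond, C9-C6 rises to a double bond, and C5-C9 drops to a single bond. In the diene `[CH2:6]=[CH:9]/[CH:5]=[C:4](\C)c1ccc([N+](=O)[O-])cc1`, C4 bears the methyl group, the phenyl ring and its new double bond to C5, and it is no stereocentre now. C6 is a methylene end, and as drawn the methyl group and C9 stand cis across C4-C5. Geometries from B3LYP-D3(BJ)/def2-SVP; on them electronic energies in the gas phase, barriers from the reactant at its lowest located minimum. From B3LYP/def2-SVP to B3LYP-D3(BJ)/def2-SVP this step's barrier goes from 17.1 kcal/mol to 18.1 kcal/mol: by +1.0 kcal/mol. For that change the class's median is 0.0 kcal/mol over 477 steps computed alike; eight of ten lie between -1.0 kcal/mol and +1.1 kcal/mol; this step lies inside that span. The class's median move, 0.0 kcal/mol, is small: what counts on a next step of this class computed alike is the allowance: the barrier at B3LYP/def2-SVP with the median added came within 1.1 kcal/mol of the barrier at B3LYP-D3(BJ)/def2-SVP in eight of ten or more of these steps. This step's own sum, 17.1 kcal/mol, misses its barrier at B3LYP-D3(BJ)/def2-SVP by 1.0 kcal/mol: within the allowance. This step's barrier is better taken from ωB97M-V/def2-TZVP, which on the same geometries gives 32.6 kcal/mol.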